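Which bonds change in the step `CO[C:4]1=[CH:5][C:7](=O)[C@@H:2]1C(F)(F)F>>CO/[C:4]([CH:5]=[C:7]=O)=[CH:2]/C(F)(F)F`, and what barrier does the calculation give for it?

A methoxy group sits on C4, and a trifluoromethyl group sits on C2, which also bears one hydrogen and is the stereocentre of the reactant. C5, the atom between C4 and C7, bears one hydrogen, and C7 is the carbonyl carbon. The atoms C2, C4, C5 and C7 make up a four-membered ring, with a double bond between C4 and C5. C2 is joined to C4 on one side and to the carbonyl carbon C7 on the other.

As drawn, from left to right, this step is an electrocyclic ring opening of a cyclobutenone to a vinylketene.

One bond breaks: C7-C2, the ring bond between the carbonyl carbon and the carbon that bears the trifluoromethyl group. With it the ring is gone, and the product is an open chain. The other three changes fall on ring bonds that remain in the chain. C7-C5 rises to a double bond. C4-C2 rises to a double bond. C5-C4 drops to a single bond.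

The product has a ketene unit: C7 now bears its oxygen and C5 by double bonds, and C5 keeps its hydrogen. The new double bond at the other end of the chain joins C4, with its methoxy group, to C2, with its hydrogen and trifluoromethyl group. As drawn, the methoxy group and the trifluoromethyl group lie on opposite sides of that double bond.

Barriers from the reactant at its lowest located minimum, in electronic energy, in the gas phase, on geometries optimised at B3LYP-D3(BJ)/def2-SVP. This step's barrier is 23.8 kcal/mol at B3LYP-D3(BJ)/def2-SVP and 21.7 kcal/mol at B3LYP-D3(BJ)/def2-TZVP: it moves by -2.1 kcal/mol. Over 578 steps of the class, computed alike, that change has a median of -1.3 kcal/mol; its middle eight tenths run from -2.1 kcal/mol to -0.7 kcal/mol: this step lies at the lower edge of that span. For a next step of this class computed alike: add the class's median to the barrier at B3LYP-D3(BJ)/def2-SVP and allow for 0.8 kcal/mol: so near the sum came to the barrier at B3LYP-D3(BJ)/def2-TZVP in eight of ten or more of these steps. For this step too the sum came within the allowance: 22.5 kcal/mol, 0.8 kcal/mol from its barrier at B3LYP-D3(BJ)/def2-TZVP.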